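How far does the barrier of the step `FC(F)(F)c1cccc(C[C:6]#[CH:2])c1.C[S:1][OH:3]>>C[S@@:1]([C:6](Cc1cccc(C(F)(F)F)c1)=[CH2:2])=[O:3]` differ from level to level of theory, with the structures taken from one optimisation?

Two bonds have to be made, C2-H3 and C6-S1, and one has to be broken, O3-H3. In the alkyne, C2 is the terminal carbon and C6, its neighbour, bears the methylene that links it to the benzene ring. In the other reactant, S1 carries a methyl group and O3, and O3 carries H3. In the product, C2 is a methylene end holding the former H3, C6 holds S1, and O3 stays on S1, now drawn with a double bond. The C2-C6 bond is drawn triple on the left and double on the right. The benzene ring, its trifluoromethyl group and the methyl group on S1 stand outside the bonds named. As drawn, from left to right, this step is a syn addition of a sulfenic acid to an alkyne over five centres, giving the vinyl sulfoxide.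

The saddle point and the minima on both sides were optimised at B3LYP-D3(BJ)/def2-SVP in the gas phase, and every other level is a single point on those optimised structures. How high is the barrier at each level, and how far does each level shift it from the level of the optimisation? For all that comes, the level is B3LYP-D3(BJ)/def2-SVP in the gas phase and the energies are given in electronic energy, unless something else is named; a barrier is counted from the separated molecules.

The shifts come first. What does the dispersion term do at this saddle point? At B3LYP-D3(BJ)/def2-SVP, in electronic energy, the D3(BJ) dispersion term lowers the barrier, counted from the separated molecules, by 9.6 kcal/mol. Now the other levels, one after another. For the next level in line, set against B3LYP-D3(BJ)/def2-SVP, M06-2X/6-31G(d)//B3LYP-D3(BJ)/def2-SVP raises the barrier, counted from the separated molecules, by 6.3 kcal/mol, both in electronic energy in the gas phase. A further functional comes after that, and here set against B3LYP-D3(BJ)/def2-SVP, PBE0-D3(BJ)/def2-TZVP//B3LYP-D3(BJ)/def2-SVP moves the barrier, counted from the separated molecules, by 0.4 kcal/mol, which counts as about the same, both in electronic energy in the gas phase. The last two levels share a functional and differ in basis set. With the first of these basis sets, set against B3LYP-D3(BJ)/def2-SVP, ωB97X-D/6-311+G(d,p)//B3LYP-D3(BJ)/def2-SVP raises the barrier, counted from the separated molecules, by 9.0 kcal/mol, both in electronic energy in the gas phase. With the second, set against B3LYP-D3(BJ)/def2-SVP, ωB97X-D/def2-TZVP//B3LYP-D3(BJ)/def2-SVP raises the barrier, counted from the separated molecules, by 6.9 kcal/mol, both in electronic energy in the gas phase.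

What, then, are the barriers themselves, in the same order of levels? The barrier in electronic energy above the separated molecules in the gas phase, always with the saddle point and the minima on both sides as optimised at B3LYP-D3(BJ)/def2-SVP, comes to 4.2 kcal/mol at B3LYP-D3(BJ)/def2-SVP, 13.8 kcal/mol at B3LYP/def2-SVP, 10.5 kcal/mol at M06-2X/6-31G(d), 3.8 kcal/mol at PBE0-D3(BJ)/def2-TZVP, 13.2 kcal/mol at ωB97X-D/6-311+G(d,p) and 11.1 kcal/mol at ωB97X-D/def2-TZVP.

Now the two ends of the step: what energy separates the vinyl sulfoxide `C=C(Cc1cccc(C(F)(F)F)c1)[S@](C)=O` from the molecules `C#CCc1cccc(C(F)(F)F)c1` and `CSO`? The level of the optimisation assigns the step a reaction energy in electronic energy between the separate, relaxed molecules of the two sides at B3LYP-D3(BJ)/def2-SVP in the gas phase that comes to -29.1 kcal/mol. With the dispersion term left out, the calculation has a reaction energy in electronic energy between the separate, relaxed molecules of the two sides at B3LYP/def2-SVP//B3LYP-D3(BJ)/def2-SVP in the gas phase that comes to -19.7 kcal/mol. The next level in line assigns a reaction energy in electronic energy between the separate, relaxed molecules of the two sides at M06-2X/6-31G(d)//B3LYP-D3(BJ)/def2-SVP in the gas phase that comes to -28.1 kcal/mol. The level after that assigns a reaction energy in electronic energy between the separate, relaxed molecules of the two sides at PBE0-D3(BJ)/def2-TZVP//B3LYP-D3(BJ)/def2-SVP in the gas phase that comes to -38.4 kcal/mol. The last two levels, with their shared functional, give a reaction energy in electronic energy between the separate, relaxed molecules of the two sides at ωB97X-D/6-311+G(d,p)//B3LYP-D3(BJ)/def2-SVP in the gas phase that comes to -25.9 kcal/mol and then a reaction energy in electronic energy between the separate, relaxed molecules of the two sides at ωB97X-D/def2-TZVP//B3LYP-D3(BJ)/def2-SVP in the gas phase that comes to -33.6 kcal/mol.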